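Student: Which bonds have to be made and broken in `C[N+:4](C)([C@@H:9](c1ccoc1)[CH:1]=[CH2:8])[O-:3]>>C[N:4](C)[O:3][CH2:8]/[CH:1]=[CH:9]\c1ccoc1`, and what do the calculated numbers say for this step?

Tutor: C8-O3 has to be made, and C9-N4 has to be broken. As drawn, from left to right, this step is a [2,3]-Meisenheimer rearrangement of an allylic amine oxide. On the left stands `[CH2:8]=[CH:1][C@H:9](c1ccoc1)[N+:4](C)(C)[O-:3]`, a neutral molecule with two formal charges: N4 carries a plus charge and O3, bonded to it, carries a minus charge. Besides O3, N4 bears two methyl groups and C9. C9 is a stereocentre, and its other partners are a hydrogen, C1 and a furan ring, attached through a ring carbon that has one carbon between it and the ring oxygen. C1 is double-bonded to C8, the methylene end of the vinyl group. On the right stands `C[N:4](C)[O:3][CH2:8]/[CH:1]=[CH:9]\c1ccoc1`, which has no formal charges. N4 is now a neutral amine nitrogen with two methyl groups and O3 as its partners, and O3 links N4 to C8, now a saturated methylene carbon. C8-C1 drops to a single bond, and C1-C9 rises to a double bond. C9 is no longer a stereocentre, and the new double bond is drawn cis, with C8 and the furan ring on the same side of it.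

The geometries come from B3LYP-D3(BJ)/def2-SVP and stay the same at both levels; electronic energies in the gas phase are used throughout; reaction energies are differences between the reactant and the product, each at its lowest located minimum. This step's reaction energy is -17.2 kcal/mol at B3LYP-D3(BJ)/def2-SVP and -12.7 kcal/mol at ωB97M-V/def2-TZVP: a shift of +4.5 kcal/mol. Among the 91 steps counted for this class, the shift has a median of +3.3 kcal/mol, eight of ten from +1.3 kcal/mol to +4.1 kcal/mol; this step, one of those counted, lies over that span. Given a further step of the class, the class's rule gives that step's reaction energy at ωB97M-V/def2-TZVP as the one at B3LYP-D3(BJ)/def2-SVP plus 3.3 kcal/mol, with a margin of 2.0 kcal/mol, that span's farthest reach from its median; the margin tells how well the one level can stand in for the other in this class, not how accurate either is; a margin of more than half the median (2.0 kcal/mol on 3.3 kcal/mol) leaves the sign of the shift settled in eight cases of ten and its size open between +1.3 kcal/mol and +4.1 kcal/mol: what carries over is which way, not how far. On this step: -17.2 kcal/mol plus 3.3 kcal/mol gives -13.9 kcal/mol; the calculation at ωB97M-V/def2-TZVP has -12.7 kcal/mol, 1.2 kcal/mol away, inside the margin; if the 3.3 kcal/mol is left out, the gap comes to 4.5 kcal/mol; since the margin is the span's longer side, a step beyond the end nearer the median can still lie inside it.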